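Student: How high is the barrier when the formyl group moves from one end of the allyl unit to the other, and how long are its two partial bonds at the saddle point?

The problem as set is this. Take `O=[CH:5][CH2:9]/[CH:1]=[CH:8]/O>>O=[CH:5][CH:8](O)[CH:1]=[CH2:9]`. Wanted are the barrier above the reactant and the lengths of C8-C5 and C9-C5 at the transition state. Bond orders (Wiberg, IAO basis) and IAO charges are ours, at B3LYP-D3(BJ)/def2-SVP on the geometries of the RGD1 data set. The saddle point and the energies are that set's own: electronic energies at B3LYP-D3/TZVP in the gas phase, each side as the set optimised it. The set assigned the saddle point to this reaction with a trained classifier, and it reports no path followed from it at a DFT level.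

Read the structures as drawn. In the reactant the formyl carbon C5 is bonded to the methylene carbon C9, C9 is bonded to C1, and C1 has a double bond to C8, which bears the hydroxyl group. In the product C5 is bonded to C8 and the double bond stands between C1 and C9. C8-C5 forms and C9-C5 breaks. C9-C1 rises to a double bond, and C8-C1 drops to a single bond. At the saddle point the reacting atoms C5, C9, C1 and C8 make a ring of four atoms.

What would one expect from the structures alone? The forecaster reasoned that a shift of a carbon group over three atoms should be electronically unfavourable and costly. It reasoned that a formyl carbon should do better than an alkyl carbon, because its empty carbonyl orbital could take up density from the allyl unit and bond to both ends. The forecaster thought the tight four-atom ring would keep the cost up all the same. For the partial bonds the forecaster expected long contacts. It reasoned that the hydroxyl-bearing end would stabilise the allyl fragment and bind C5 less tightly, so the forming bond should be the longer one.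

Now the height. The calculation gives a barrier above the reactant that comes to 65.9 kcal/mol. The blind forecast of 68.0 kcal/mol for the barrier was 2.1 kcal/mol too high. The two sides differ by a reaction energy of 1.3 kcal/mol, and the way back has a 64.5 kcal/mol reverse barrier above the product.

The optimised saddle point has lengths of 2.05 Å for C8-C5 and 2.06 Å for C9-C5 at the transition state. For the forming bond, the forecast of 2.10 Å for C8-C5 was 0.05 Å too long, which counts as a hit. The forecast of 1.95 Å for C9-C5 was 0.11 Å too short, which counts as a hit.

Answer: a barrier of 65.9 kcal/mol above the reactant at B3LYP-D3/TZVP; C8-C5 at 2.05 Å and C9-C5 at 2.06 Å at the transition state.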